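Pair to keep straight, the pentafluorophenyl member first, `Fc1c(F)c(F)c([C@H:9]2[CH:7]=[CH:8][O:5]2)c(F)c1F>>Fc1c(F)c(F)c(/[CH:9]=[CH:7]/[CH:8]=[O:5])c(F)c1F`, then the trimethylsilyl member, `C[Si](C)(C)[C@H:9]1[CH:7]=[CH:8][O:5]1>>C[Si](C)(C)/[CH:9]=[CH:7]/[CH:8]=[O:5]`. Each of the two reactions drawn here, read from left to right, is a four-electron ring opening of a 2H-oxete.

What stays the same in both: the ring and what happens to it. Each reactant is a four-membered ring of one oxygen and three carbons, with one carbon-carbon double bond inside it. Walking round the ring gives O5, C8, C7, C9 and back to O5. C8 and C7 are the alkene carbons, each with one hydrogen. C9 is the saturated carbon and a stereocentre, carrying one hydrogen and the substituent.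

As drawn, O5-C9 breaks, and that opens the ring. Nothing new forms between atoms that were apart. The remaining ring bonds reshuffle: O5-C8 rises to a double bond, C7-C9 rises to a double bond, and C8-C7 drops to a single bond.

The one thing changed is the group on C9. In the pentafluorophenyl member it is a benzene ring with five fluorines, attached through a ring carbon. In the trimethylsilyl member it is a silicon with three methyl groups, attached through the silicon. Either way the group sits directly on a reacting atom, the carbon that gives up its bond to O5, and its own bond to C9 stays intact across the arrow.

Each product is an open-chain aldehyde: C8 is the carbonyl carbon, O5 its oxygen, and the group on C9 stands trans to C8 across the new alkene.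

The numbers compared are electronic energies at B3LYP-D3(BJ)/def2-SVP; which barrier is the lower is said only for gaps over 1.0 kcal/mol; the geometries come from the gas phase for both media; either member's barrier starts from the reactant at its lowest located minimum. In the gas phase the barrier is 18.6 kcal/mol for the pentafluorophenyl member and 25.4 kcal/mol for the trimethylsilyl member; between the two lies a gap of 6.8 kcal/mol, the pentafluorophenyl member being the lower. In a conductor-like polarizable continuum model of toluene one finds a barrier of 17.9 kcal/mol for the pentafluorophenyl member and of 24.7 kcal/mol for the trimethylsilyl member, a gap of 6.8 kcal/mol with the pentafluorophenyl member as the lower. Between the gas phase and the conductor-like model of toluene the two barriers move by -0.7 kcal/mol (the pentafluorophenyl member) and -0.7 kcal/mol (the trimethylsilyl member): taken as the trimethylsilyl member's barrier less the pentafluorophenyl member's, the gap is +6.8 kcal/mol before the change and after, the same to the tenth. Taking the counted pairs of the class together, 368 pairs of 264 reactions, the sizes of the moves have these medians: 1.0 kcal/mol for a barrier, 0.2 kcal/mol for a gap; for eight of ten gaps the move is 0.5 kcal/mol or less; where the gap is called in the gas phase, in 296 pairs, the order holds in the conductor-like model of toluene in 289, turns in none and is too close to call in 7; the count takes in this pair too. Turning to a further pair of the class, take the gap in the gas phase as the estimate of the gap in the conductor-like model of toluene, usually to within 0.5 kcal/mol; the barriers themselves move at least twice as far: 1.0 kcal/mol in the median against 0.2 kcal/mol; what is counted is what the change of medium does to a pair's gap, not the error of the continuum model. Worked on this pair: a move of 0.0 kcal/mol, within the allowance of 0.5 kcal/mol; and the order stands: the lower barrier is the pentafluorophenyl member's in the gas phase and in the conductor-like model of toluene.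

How often such an estimate holds was counted on some computed cases of the class; for further cases it may hold less often.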